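`N[CH:5]([CH:7]=O)[CH:3](O)[OH:6]`

Let us start with the bonds, and you can follow them with a pencil. The bond C7-O6 forms. The bond C5-C7 breaks, and the bond C3-O6 breaks as well. Between them, C3-C5 rises to a double bond. That is the whole bookkeeping for `N[CH:5]([CH:7]=O)[CH:3](O)[OH:6]>>N/[CH:5]=[CH:3]\O.O=[CH:7][OH:6]`.

Now look at what sits where in the reactant `N[CH:5]([CH:7]=O)[CH:3](O)[OH:6]`. C5 carries the amino group, the aldehyde carbon C7, and C3. C3 carries two hydroxyl groups, and O6 is the oxygen of one of them. What happens to that hydroxyl group? It leaves C3 and arrives at C7, hydrogen and all, so C7 ends up with a carbonyl oxygen, a hydrogen and a hydroxyl group. That is the product `O=CO`. What remains of the skeleton? C3 and C5, joined by the new double bond, with the amino group on C5 and the other hydroxyl group on C3: the product `N/C=C\O`.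

Which atoms take part at the saddle point? Count them: C3, C5, C7 and O6. At the saddle point these reacting atoms form a ring of four atoms.

So you have the step. How high is the climb to that four-membered ring, and where do the two fragments lie against the reactant? For that you need a convention, and you need it once: what follows is electronic energy at B3LYP-D3(BJ)/def2-SVP in the gas phase wherever nothing else is named, with each barrier counted from the minimum at the reactant end of the path. The saddle point and the minima on both sides were optimised there, and the calculation gives a barrier of 48.4 kcal/mol in electronic energy above the minimum at the reactant end of the path at B3LYP-D3(BJ)/def2-SVP in the gas phase. For the two ends of the path it gives a reaction energy of -7.2 kcal/mol in electronic energy between the minima at the two ends of the path at B3LYP-D3(BJ)/def2-SVP in the gas phase.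

A barrier always belongs to some level. How much does this one move when the level changes? The structures stay as they are, and we go through one functional after another.

Begin by leaving out the dispersion term and keeping the basis set. The calculation then gives a barrier of 48.6 kcal/mol in electronic energy above the minimum at the reactant end of the path at B3LYP/def2-SVP//B3LYP-D3(BJ)/def2-SVP in the gas phase. Against the starting value, going from B3LYP-D3(BJ)/def2-SVP to B3LYP/def2-SVP//B3LYP-D3(BJ)/def2-SVP, in electronic energy in the gas phase, moves the barrier, counted from the minimum at the reactant end of the path, by 0.2 kcal/mol, which counts as about the same. The reaction energy comes out as a reaction energy of -8.5 kcal/mol in electronic energy between the minima at the two ends of the path at B3LYP/def2-SVP//B3LYP-D3(BJ)/def2-SVP in the gas phase.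

Next, another functional and another basis set. Here the calculation gives a barrier of 55.3 kcal/mol in electronic energy above the minimum at the reactant end of the path at M06-2X/def2-TZVP//B3LYP-D3(BJ)/def2-SVP in the gas phase. As for the shift, going from B3LYP-D3(BJ)/def2-SVP to M06-2X/def2-TZVP//B3LYP-D3(BJ)/def2-SVP, in electronic energy in the gas phase, raises the barrier, counted from the minimum at the reactant end of the path, by 6.9 kcal/mol. And the products? The calculation gives a reaction energy of -1.2 kcal/mol in electronic energy between the minima at the two ends of the path at M06-2X/def2-TZVP//B3LYP-D3(BJ)/def2-SVP in the gas phase.

One functional is left, with that same second basis set. The calculation gives a barrier of 52.5 kcal/mol in electronic energy above the minimum at the reactant end of the path at ωB97M-V/def2-TZVP//B3LYP-D3(BJ)/def2-SVP in the gas phase. For the two ends of the path you get a reaction energy of -1.1 kcal/mol in electronic energy between the minima at the two ends of the path at ωB97M-V/def2-TZVP//B3LYP-D3(BJ)/def2-SVP in the gas phase. And the shift of the barrier? Going from B3LYP-D3(BJ)/def2-SVP to ωB97M-V/def2-TZVP//B3LYP-D3(BJ)/def2-SVP, in electronic energy in the gas phase, raises the barrier, counted from the minimum at the reactant end of the path, by 4.1 kcal/mol.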